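Let us put the step on the board, `Br/C=[C:2](\[NH+:3]1CCCC1)[O-:8].[OH2:1]>>Br/C=[C:2](\[N:3]1CCCC1)[OH:8].[OH2:1]`, and start with the bonds that have to be made and broken. H3-N3 breaks and H3-O1 forms; O1-H1 breaks and O8-H1 forms. On the left, C2 carries both N3, with its formal positive charge, and O8, with its formal negative charge. On the right both atoms are neutral, and O1 has swapped H1 for H3. The step drawn here, read from left to right, is a proton transfer step of an addition of a nitrogen nucleophile to a heterocumulene (the proton moves in the zwitterion over one relay molecule).

How high is the saddle point between these two ends? Which kind of energy do we quote, and from which zero do we count it?

We need a convention before any number goes on the board: unless something else is named, an energy here is an electronic energy at ωB97M-V/def2-TZVP on geometries from B3LYP-D3(BJ)/ma-def2-SVP (with p functions on hydrogen) in a conductor-like polarizable continuum model of water and a barrier is counted from the separated molecules; the geometries were optimised in that medium too. On that footing the bare electronic energy gives a barrier of 6.9 kcal/mol above the separated molecules, in electronic energy at ωB97M-V/def2-TZVP//B3LYP-D3(BJ)/ma-def2-SVP (with p functions on hydrogen) in a conductor-like polarizable continuum model of water.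

Now we walk through the kinds of energy, one at a time. With the zero-point energy included, we write a barrier of 5.4 kcal/mol above the separated molecules, in electronic energy with zero-point energy at ωB97M-V/def2-TZVP//B3LYP-D3(BJ)/ma-def2-SVP (with p functions on hydrogen) in a conductor-like polarizable continuum model of water. The enthalpy entry is a barrier of 3.9 kcal/mol above the separated molecules, in enthalpy at ωB97M-V/def2-TZVP//B3LYP-D3(BJ)/ma-def2-SVP (with p functions on hydrogen) in a conductor-like polarizable continuum model of water.

Then comes the free energy. This quantity, taken as the difference between saddle point and starting point, is what transition state theory places in the exponent of the rate constant. With the harmonic treatment, the calculation has a barrier of 16.1 kcal/mol above the separated molecules, in free energy (harmonic, 1 atm) at ωB97M-V/def2-TZVP//B3LYP-D3(BJ)/ma-def2-SVP (with p functions on hydrogen) in a conductor-like polarizable continuum model of water. Treating the low modes after Grimme, we have a barrier of 15.8 kcal/mol above the separated molecules, in free energy (low modes after Grimme, 1 atm) at ωB97M-V/def2-TZVP//B3LYP-D3(BJ)/ma-def2-SVP (with p functions on hydrogen) in a conductor-like polarizable continuum model of water.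

The standard state is the last thing we vary. The harmonic treatment then comes to a barrier of 14.2 kcal/mol above the separated molecules, in free energy (harmonic, 1 M) at ωB97M-V/def2-TZVP//B3LYP-D3(BJ)/ma-def2-SVP (with p functions on hydrogen) in a conductor-like polarizable continuum model of water. The treatment after Grimme stands at a barrier of 13.9 kcal/mol above the separated molecules, in free energy (low modes after Grimme, 1 M) at ωB97M-V/def2-TZVP//B3LYP-D3(BJ)/ma-def2-SVP (with p functions on hydrogen) in a conductor-like polarizable continuum model of water.

Now the other question: where does the count begin? Everything so far starts from the separated molecules, and a second starting point stands beside it. From the complex of the two partners the electronic energy comes to a barrier of 10.3 kcal/mol above the complex of the two partners, in electronic energy at ωB97M-V/def2-TZVP//B3LYP-D3(BJ)/ma-def2-SVP (with p functions on hydrogen) in a conductor-like polarizable continuum model of water. Our free energy with the low modes after Grimme stands at a barrier of 7.5 kcal/mol above the complex of the two partners, in free energy (low modes after Grimme, 1 atm) at ωB97M-V/def2-TZVP//B3LYP-D3(BJ)/ma-def2-SVP (with p functions on hydrogen) in a conductor-like polarizable continuum model of water.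

How far apart do the two zeros lie? We can put that on the board at a second level. Counted from the complex of the two partners the barrier in electronic energy at B3LYP-D3(BJ)/ma-def2-SVP (with p functions on hydrogen) in a conductor-like polarizable continuum model of water is 4.2 kcal/mol higher than counted from the separated molecules. One caution: in a basis of this size each partner borrows the other's basis functions once the two are close, which lowers the complex and the transition state by a few kcal/mol against the separated molecules (basis-set superposition).

Where does the step lead? The calculation closes the path with a reaction energy of -1.2 kcal/mol between the minima at the two ends of the path, in electronic energy at ωB97M-V/def2-TZVP//B3LYP-D3(BJ)/ma-def2-SVP (with p functions on hydrogen) in a conductor-like polarizable continuum model of water. The step also carries a reaction energy of 0.3 kcal/mol between the minima at the two ends of the path, in electronic energy at B3LYP-D3(BJ)/ma-def2-SVP (with p functions on hydrogen) in a conductor-like polarizable continuum model of water.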